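In the six-membered ring of `CC(=O)N(C)[C:4]1=[C:9](C)[CH2:8][CH:3]=[CH:5][CH2:6]1`, the methylene carbon C6 stands next to C4, which bears the amide nitrogen, and that nitrogen carries a methyl and an acetyl group; the methylene carbon C8 stands next to C9, which bears a methyl group. The step as drawn is `CC(=O)N(C)[C:4]1=[C:9](C)[CH2:8][CH:3]=[CH:5][CH2:6]1>>CC(=O)N(C)[c:4]1[c:9](C)[cH:8][cH:3][cH:5][cH:6]1.[H][H]`. The step drawn here, read from left to right, is a loss of dihydrogen from a cyclohexa-1,4-diene to an arene. C9-C4 and C5-C3 are the two ring double bonds of the reactant, and one of them lies on each side of the ring between the methylene carbons C6 and C8. Each methylene carbon gives up one hydrogen: the C8-H8 bond and the C6-H6 bond break, and the new H8-H6 bond joins the two departing atoms in dihydrogen, `[H][H]`. The ring bonds C8-C9, C8-C3, C4-C6 and C6-C5, drawn single in the reactant, gain double-bond character. What is new in `CC(=O)N(C)[c:4]1[cH:6][cH:5][cH:3][cH:8][c:9]1C` is the benzene ring, with C9-C4 and C5-C3 among its ring bonds, and C8 and C6 now each bear one hydrogen. Geometries from B3LYP-D3(BJ)/def2-SVP; on them electronic energies in the gas phase, barriers from the reactant at its lowest located minimum. At M06-2X/def2-TZVP this step's barrier is 51.8 kcal/mol, at ωB97M-V/def2-TZVP 51.0 kcal/mol: a move by -0.8 kcal/mol. The class's own record, 100 steps computed alike: a median move of -0.8 kcal/mol, eight of ten from -1.0 kcal/mol to -0.4 kcal/mol: this step lies inside that span. What carries over to a next step computed alike is the barrier at M06-2X/def2-TZVP plus the class's median, with an allowance of 0.4 kcal/mol, as an estimate of the barrier at ωB97M-V/def2-TZVP: in the class itself that held for eight of ten or more of the steps. With nothing added this step's barriers at M06-2X/def2-TZVP and at ωB97M-V/def2-TZVP lie 0.8 kcal/mol apart; the class's median added gives a sum of 51.0 kcal/mol, 0.0 kcal/mol away: within the allowance. The 100 steps counted do not include this step.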